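The forecaster could see the structures, the bonds that change, the level and the medium, and could see no number of the calculation. The reaction as drawn is `CC(C)[C:2]1=[CH:8][C@@H:3]([B:6](C)C)[CH:9]=[CH:4]1>>CC(C)[C:2]1=[CH:4][C@H:9]([B:6](C)C)[CH:3]=[CH:8]1`. The five-membered ring holds C2, C8, C3, C9 and C4. C2 bears the isopropyl group, and C3 bears the dimethylboryl group and one hydrogen. C3 and C9 are neighbours in the ring. B6-C3 breaks and B6-C9 forms. C3-C8 and C4-C2 each rise to a double bond. C9-C4 and C2-C8 each drop to a single bond. The step drawn here, read from left to right, is a [1,5]-sigmatropic shift of a boryl group around a cyclopentadiene ring. The two sides of this step are mirror images of one molecule, which a drawing without stereo marks does not show: the step is degenerate.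

The forecaster reasoned that the mirror-image relation of the two ends would demand a symmetric transition state, with boron bridging C3 and C9 equally. Electron density should flow from the stretching bond to C3 into the ring, and the empty boron orbital should accept density from the developing contact to C9. The forecaster argued that the delocalized ring would stabilize the bridged structure. The forecaster judged that the two methyl groups on boron would reduce its electrophilicity and raise the barrier a little. The forecaster assumed that the isopropyl group on C2 would stay mostly a spectator. The forecaster concluded that the shift would be fast, and it reasoned its way to one figure for the barrier. Both boron-carbon contacts should be stretched beyond a normal single bond, at one common length, and should still be bonding in a three-center sense. By symmetry the transition state should be central between reactant and product.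

Barriers are counted from the reactant at its lowest located minimum; unless something else is named they are given in electronic energy, in the gas phase, at B3LYP-D3(BJ)/def2-TZVP//B3LYP-D3(BJ)/def2-SVP. For the overall step the calculation gives a 0.0 kcal/mol reaction energy in electronic energy between the separate, relaxed molecules of the two sides at B3LYP-D3(BJ)/def2-TZVP//B3LYP-D3(BJ)/def2-SVP in the gas phase. Turning to a continuum medium, going from the gas phase to the SMD (solvation model based on density) continuum model of acetonitrile at B3LYP-D3(BJ)/def2-SVP, in electronic energy, moves the barrier, counted from the reactant at its lowest located minimum, by 0.0 kcal/mol, which counts as about the same. With the second solvent, going from the gas phase to the SMD (solvation model based on density) continuum model of toluene at B3LYP-D3(BJ)/def2-SVP, in electronic energy, moves the barrier, counted from the reactant at its lowest located minimum, by 0.0 kcal/mol, which counts as about the same. On the geometries optimised at B3LYP-D3(BJ)/def2-SVP, the saddle point's and those of the minima on both sides, the barrier in electronic energy above the reactant at its lowest located minimum in the gas phase comes to 5.2 kcal/mol at B3LYP-D3(BJ)/def2-SVP, 5.5 kcal/mol at B3LYP-D3(BJ)/6-31G(d), 3.5 kcal/mol at M06-2X/6-31G(d), 4.6 kcal/mol at ωB97X-D/def2-SVP and 6.3 kcal/mol at B3LYP-D3(BJ)/def2-TZVP. The blind forecast of 13.0 kcal/mol for the barrier in electronic energy above the reactant at its lowest located minimum at B3LYP-D3(BJ)/def2-TZVP//B3LYP-D3(BJ)/def2-SVP in the gas phase was 6.7 kcal/mol too high.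

The saddle point itself carries a single imaginary frequency of 294i cm-1. The motion along it divides between the two boron-carbon bonds: B6-C9 makes up 52% of the stretching of the two forming and breaking bonds in the imaginary mode, and B6-C3 makes up 48% of the stretching of the two forming and breaking bonds in the imaginary mode. The bond that breaks starts with B6-C3 at 1.61 Å at the reactant end of the path and reaches B6-C3 at 1.78 Å at the transition state. The forecast of 2.02 Å for B6-C3 was 0.24 Å too long. Its partner, the bond that forms, shows B6-C9 at 1.61 Å at the product end of the path and B6-C9 at 1.79 Å at the transition state. The forecast of 2.02 Å for B6-C9 was 0.23 Å too long.

How far have the bonds come at the saddle point? By bond order is meant the Wiberg bond order in the IAO basis, by charge the IAO charge, at B3LYP-D3(BJ)/def2-SVP. The optimised structure has a bond order of 0.53 for B6-C9 at the transition state and a bond order of 0.54 for B6-C3. The ring shows a bond order of 1.28 for C3-C8 and a bond order of 1.42 for C4-C2. Beside them stand a bond order of 1.29 for C9-C4 and a bond order of 1.42 for C2-C8. B6-C9 has made 53% of its change in bond order, and B6-C3 has made 45% of its change in bond order. The two forming and breaking bonds have made 49% of their change in bond order on average. The blind forecast that the transition state would be central holds: the transition state is central.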